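The forecaster saw the structures and the bonds that change, and it saw no computed number: no energy, no length, no charge. The step as drawn is `CC(=O)OC[C@@:1]1(c2ccccc2)[CH2:3][C:2](=O)[O:9]1>>CC(=O)OC[C:1](c1ccccc1)=[O:9].O=[C:2]=[CH2:3]`. As drawn, from left to right, this step is a [2+2] cycloreversion of a beta-lactone to a ketene and a carbonyl compound. Read from the left, the reactant holds a four-membered ring of C1, C3, C2 and O9. C1 carries a phenyl group, an acetoxymethyl group, the ring oxygen O9 and the ring methylene carbon C3, and it is the one stereocentre of the drawn reactant. C2 is the acyl carbon of the ring: it bears an exocyclic carbonyl oxygen and is joined to O9 and to C3. Two bonds of the ring break, C3-C1 and O9-C2, and one molecule gives two. C1 and O9 remain joined, and C1-O9 rises to a double bond in the carbonyl compound, which keeps the phenyl group and the acetoxymethyl group on C1. C2 and C3 also remain joined, and C3-C2 rises to a double bond in the ketene, where C2 keeps its oxygen. The ester group of the side chain stands unchanged on the right, and the phenyl ring is drawn alike on both sides.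

From these structures the forecaster reasoned toward a barrier and a transition state. The forecaster pictured a fragmentation with polar character along the way. It reasoned that positive character would build at C1 as the ring bonds stretched. It judged that the phenyl group on C1 would stabilise that character. The acetoxymethyl group was thought to add little. The forecaster argued that the unit of C2 and C3 could carry enolate-like negative character. The forecaster judged that the products would lie above the reactant. It reasoned that the step would demand thermal energy even with help from the phenyl group. The forecaster expected both ring bonds to be clearly stretched at the transition state, and it expected neither to be fully broken. The forecaster guessed one length for C3-C1 and one for O9-C2. The forecaster concluded that the transition state would sit in the middle of the path because the products would lie above the reactant.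

The calculation takes up these questions one at a time, and energies come at the start. To fix the terms, unless something else is named, an energy here is an electronic energy with zero-point energy at ωB97X-D/def2-TZVP on geometries from B3LYP-D3(BJ)/def2-SVP in the gas phase, and a barrier is counted from the reactant at its lowest located minimum. Energetically the step carries a reaction energy in electronic energy with zero-point energy between the separate, relaxed molecules of the two sides at ωB97X-D/def2-TZVP//B3LYP-D3(BJ)/def2-SVP in the gas phase that comes to 22.4 kcal/mol. How high is the pass between the two ends? For this step the calculation gives a barrier of 53.4 kcal/mol in electronic energy with zero-point energy above the reactant at its lowest located minimum at ωB97X-D/def2-TZVP//B3LYP-D3(BJ)/def2-SVP in the gas phase. The blind forecast of 49.0 kcal/mol for the barrier in electronic energy with zero-point energy above the reactant at its lowest located minimum at ωB97X-D/def2-TZVP//B3LYP-D3(BJ)/def2-SVP in the gas phase was 4.4 kcal/mol too low.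

How far do the two ring bonds stretch on the way up? The path opens with C3-C1 measuring 1.55 Å at the reactant end of the path, and the optimised saddle point has C3-C1 measuring 2.43 Å at the transition state. The forecast of 2.05 Å for C3-C1 was 0.38 Å too short. The carbon-oxygen bond of the ring opens with O9-C2 measuring 1.37 Å at the reactant end of the path, and the same saddle point has O9-C2 measuring 1.61 Å at the transition state. The forecast of 1.98 Å for O9-C2 was 0.37 Å too long.

For the electronic picture, the bond orders are of Wiberg's kind, in the IAO basis and the charges are IAO charges, at B3LYP-D3(BJ)/def2-SVP. Around C3-C1, the calculation places C3 with a charge of -0.33 e at the reactant end of the path and C3 with a charge of -0.48 e at the transition state. The other atom of that bond has C1 with a charge of 0.22 e at the reactant end of the path and C1 with a charge of 0.33 e at the transition state. Around O9-C2, the ring oxygen comes with O9 with a charge of -0.37 e at the reactant end of the path and O9 with a charge of -0.36 e at the transition state. The acyl carbon has C2 with a charge of 0.53 e at the reactant end of the path and C2 with a charge of 0.46 e at the transition state.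

Bond orders describe the same saddle point, and the ring bonds that break show a bond order of 0.28 for C3-C1 and a bond order of 0.61 for O9-C2. The two ring bonds that stay show a bond order of 1.37 for C3-C2 and a bond order of 1.29 for C1-O9. The bond order of O9-C2 at the transition state, 0.61, is larger than that of C3-C1, 0.28. C3-C1 stands at 71% of its change in bond order at the transition state. O9-C2 stands at 42% of its change in bond order. C3-C1 is further along than O9-C2 at the transition state. The two breaking bonds have made 56% of their change in bond order on average at the transition state. Along the path the bonds change in one stage. The blind forecast that the transition state would be central holds: the saddle point is central.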